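Ring first: in `CC(C)[C:9]#[N+:4][O-:6].C[C:5](c1ncco1)=[S:7]>>CC(C)[C:9]1=[N:4][O:6][C@@:5](C)(c2ncco2)[S:7]1` the five atoms to watch are C9, N4, O6, C5 and S7. C9, N4 and O6 come from `CC(C)[C:9]#[N+:4][O-:6]`; C5 and S7 come from `C[C:5](=[S:7])c1ncco1`. Reading across the arrow, C9-S7 forms and O6-C5 forms, and these are the two new bonds of the ring. As drawn, S7-C5 drops to a single bond and C9-N4 goes from triple to double.

One change to note: the isopropyl group on C9 is swapped for a cyano group, giving `N#C[C:9]#[N+:4][O-:6]` with the same partner. C9 gains a bond in this step. The varied group sits directly on that reacting atom. Open questions for later me: what does the swap do to the barrier, and what does the transition state look like in each member?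

Barrier now. The level is ωB97M-V/def2-TZVP//B3LYP-D3(BJ)/def2-SVP in the gas phase, the energies are given in electronic energy and a barrier is counted from the separated molecules, unless something else is named. For this pair, the calculation says that going from the cyano member to the isopropyl member lowers the barrier in electronic energy above the separated molecules at ωB97M-V/def2-TZVP//B3LYP-D3(BJ)/def2-SVP in the gas phase by 4.6 kcal/mol, from 7.6 kcal/mol to 3.0 kcal/mol. Beside that pair of barriers stands a second one: the barrier in electronic energy above the separated molecules at B3LYP-D3(BJ)/def2-SVP in the gas phase for the isopropyl member, -1.8 kcal/mol, is lower than that for the cyano member, 3.7 kcal/mol.

Now the transition states, bond by bond. Bond orders are Wiberg bond orders in the IAO basis and charges are IAO charges, at B3LYP-D3(BJ)/def2-SVP. The group stands on C9. The bond to ask about next is C9-S7, set against O6-C5 on the other side of the ring. Which of the two has come further with the cyano group in place? In the computed structure, at the transition state of the cyano member, C9-S7 is further along than O6-C5. How evenly do the two new bonds change across the pair? The synchronicity at the transition state of the isopropyl member, 0.76, is larger than that at the transition state of the cyano member, 0.62. Where do the transition states sit on the path? The transition state is early in both members. Next to that, the two members are about the same in the mean share of their change in bond order that the two forming bonds have made and the charge on C5, all at the transition state. And where does the step end? At the product side, the reaction energy in electronic energy between the separate, relaxed molecules of the two sides at ωB97M-V/def2-TZVP//B3LYP-D3(BJ)/def2-SVP in the gas phase for the cyano member, -43.9 kcal/mol, and that for the isopropyl member, -44.4 kcal/mol, are about the same.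

Now the reacting atoms, starting at the one that carries the group. The charge on C9 at the transition state of the cyano member, -0.01 e, is more negative than that at the transition state of the isopropyl member, 0.05 e. On O6, the oxygen end of the other new bond, the charge on O6 at the transition state of the isopropyl member, -0.34 e, is more negative than that at the transition state of the cyano member, -0.29 e. That leaves S7, the atom that C9 binds to. The charge on S7 at the transition state of the cyano member, 0.05 e, is more positive than that at the transition state of the isopropyl member, -0.02 e. Does the charge on S7 go along with the barrier in this pair?

In this pair the lower barrier in electronic energy above the separated molecules at ωB97M-V/def2-TZVP//B3LYP-D3(BJ)/def2-SVP in the gas phase goes with the more negative charge on S7 at the transition state.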